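Which bonds change in the step `[H]/[N:9]=[C:5](\N)[C:8](=C)[C:2](C)=O>>C=[C:8]=[C:5](N)[NH:9][C:2](C)=O`, and where does its barrier stand among the steps of its class?

In the reactant, C5 carries an amino group and is doubly bonded to N9, an imino nitrogen with one hydrogen. C5 is also joined by a single bond to C8. C8 bears a terminal methylene group through a carbon-carbon double bond, and its remaining bond goes to C2. C2 is the carbonyl carbon of an acetyl group, so it carries a methyl group and a doubly bonded oxygen.

A class means here the same pattern of bonds that form, break or change their order, between the same elements; its members are steps of two public data sets, computed anew.

The reactant holds no ring. Its four reacting atoms lie along the chain C2, C8, C5, N9, which places C2 three bonds away from N9. The step is a shift of the acetyl group from carbon to nitrogen. C2-C8 breaks, and C2-N9 forms in the same step. C5-N9 drops to a single bond, and C5-C8 rises to a double bond. At the saddle point, the reacting atoms C2, C8, C5 and N9 form a ring of four atoms. The amino group on C5, the methylene group on C8, the hydrogen on N9, and the methyl group and oxygen on C2 all stay in place.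

The product is an open-chain allene whose new features are the amide link between C2 and N9 and the double bond between C5 and C8, which adjoins the double bond to the terminal methylene carbon. C5 now bears the amino group and N9, and N9 now bears its hydrogen and the acetyl group.

Both barriers are electronic energies in the gas phase, counted from the minimum at the reactant end of the path, on geometries from B3LYP-D3(BJ)/def2-SVP.

This step's barrier reads 49.1 kcal/mol at M06-2X/def2-TZVP and 48.7 kcal/mol at ωB97M-V/def2-TZVP, a move by -0.4 kcal/mol.

The 282 steps of its class computed alike show -0.1 kcal/mol in the median for that change, eight of ten between -0.8 kcal/mol and +1.0 kcal/mol: this step lies inside that span.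

Between M06-2X/def2-TZVP and ωB97M-V/def2-TZVP the class's median move is small, -0.1 kcal/mol: on a next step of this class computed alike it is the allowance that counts: 1.1 kcal/mol around the barrier at M06-2X/def2-TZVP with the median added, as in eight of ten or more of these steps.

For this step the sum is 49.0 kcal/mol and the barrier at ωB97M-V/def2-TZVP 48.7 kcal/mol: 0.3 kcal/mol apart, within the allowance; without the median added the miss is 0.4 kcal/mol; this step is itself among the 282 steps counted.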